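Study notes, one step, read from the drawing first.

The reaction as drawn: `C=C[O-:5].C[C:3](C)=[CH:4][CH:6]=[O:7]>>C=C[O:5][C:3](C)(C)/[CH:4]=[CH:6]/[O-:7]`. O5 carries the formal negative charge and sits on a vinyl group. C3 carries two methyl groups and is double-bonded to C4. C4 is joined to C6, the aldehyde carbon, and C6 bears O7.

As drawn, from left to right, this step is a conjugate addition to an unsaturated carbonyl compound.

Reading across the arrow, O5-C3 forms. C3-C4 drops to a single bond, C4-C6 rises to a double bond and C6-O7 drops to a single bond. The negative charge is drawn on O7 in the product, and nothing breaks as drawn.

What should this cost? The forecaster reasoned that the new bond would form at a fully substituted centre. The forecaster reasoned that the two methyl groups would make C3 less electrophilic than an unsubstituted beta carbon. Both effects should raise the barrier above that of an unsubstituted acceptor. The forecaster judged O5 a moderate nucleophile because its charge was already partly spread into its own vinyl group. A polar continuum would stabilise the charge on both sides, so no large electrostatic drive should appear.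

For the energy of the step, the forecaster thought that turning a carbon-carbon pi bond into a sigma bond to oxygen would be roughly a wash. The forecaster expected little stabilisation from the new vinyl ether. The new delocalised anion would also sit next to a quaternary carbon. The step should therefore end uphill.

Now the calculation. The level is ωB97M-V/def2-TZVP//B3LYP-D3(BJ)/ma-def2-SVP (with p functions on hydrogen) in a conductor-like polarizable continuum model of dimethyl sulfoxide and the energies are given in electronic energy, unless something else is named; a barrier is counted from the separated molecules; the geometries were optimised in that medium too. For the saddle point of this addition, the calculation gives a barrier of 3.2 kcal/mol in electronic energy above the separated molecules at ωB97M-V/def2-TZVP//B3LYP-D3(BJ)/ma-def2-SVP (with p functions on hydrogen) in a conductor-like polarizable continuum model of dimethyl sulfoxide. The blind forecast of 15.0 kcal/mol for the barrier in electronic energy above the separated molecules at ωB97M-V/def2-TZVP//B3LYP-D3(BJ)/ma-def2-SVP (with p functions on hydrogen) in a conductor-like polarizable continuum model of dimethyl sulfoxide lies 11.8 kcal/mol over the calculated value.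

Next, the same saddle point in other kinds of energy. With vibrational zero-point terms included, the step has a barrier of 4.7 kcal/mol in electronic energy with zero-point energy above the separated molecules at ωB97M-V/def2-TZVP//B3LYP-D3(BJ)/ma-def2-SVP (with p functions on hydrogen) in a conductor-like polarizable continuum model of dimethyl sulfoxide. As an enthalpy, the same climb comes out as a barrier of 4.1 kcal/mol in enthalpy above the separated molecules at ωB97M-V/def2-TZVP//B3LYP-D3(BJ)/ma-def2-SVP (with p functions on hydrogen) in a conductor-like polarizable continuum model of dimethyl sulfoxide.

The free energy of activation is the difference in Gibbs free energy between the saddle point and the reactants, the quantity that enters the rate constant in transition state theory.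

The harmonic treatment gives a barrier of 16.9 kcal/mol in free energy (harmonic, 1 atm) above the separated molecules at ωB97M-V/def2-TZVP//B3LYP-D3(BJ)/ma-def2-SVP (with p functions on hydrogen) in a conductor-like polarizable continuum model of dimethyl sulfoxide. Going from electronic energy to free energy (harmonic, 1 atm) at B3LYP-D3(BJ)/ma-def2-SVP (with p functions on hydrogen) in a conductor-like polarizable continuum model of dimethyl sulfoxide raises the barrier, counted from the separated molecules, by 13.7 kcal/mol. Treating the low modes differently gives a barrier of 17.3 kcal/mol in free energy (low modes after Grimme, 1 atm) above the separated molecules at ωB97M-V/def2-TZVP//B3LYP-D3(BJ)/ma-def2-SVP (with p functions on hydrogen) in a conductor-like polarizable continuum model of dimethyl sulfoxide. Changing the standard state gives a barrier of 15.0 kcal/mol in free energy (harmonic, 1 M) above the separated molecules at ωB97M-V/def2-TZVP//B3LYP-D3(BJ)/ma-def2-SVP (with p functions on hydrogen) in a conductor-like polarizable continuum model of dimethyl sulfoxide. With both changes in place, the step has a barrier of 15.4 kcal/mol in free energy (low modes after Grimme, 1 M) above the separated molecules at ωB97M-V/def2-TZVP//B3LYP-D3(BJ)/ma-def2-SVP (with p functions on hydrogen) in a conductor-like polarizable continuum model of dimethyl sulfoxide.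

What happens when the functional is swapped on the same geometries? Keeping the structures of the saddle point and of the minima on both sides as B3LYP-D3(BJ)/ma-def2-SVP (with p functions on hydrogen) gave them, the barrier in electronic energy above the separated molecules in a conductor-like polarizable continuum model of dimethyl sulfoxide is 4.3 kcal/mol at B3LYP-D3(BJ)/ma-def2-SVP (with p functions on hydrogen), 3.5 kcal/mol at M06-2X/def2-TZVP, 5.4 kcal/mol at ωB97X-D/def2-TZVP and 3.2 kcal/mol at ωB97M-V/def2-TZVP.

Last, where the step leads. The path ends with a reaction energy of -0.5 kcal/mol in electronic energy between the minima at the two ends of the path at ωB97M-V/def2-TZVP//B3LYP-D3(BJ)/ma-def2-SVP (with p functions on hydrogen) in a conductor-like polarizable continuum model of dimethyl sulfoxide. The geometry's own functional gives a reaction energy of 3.2 kcal/mol in electronic energy between the minima at the two ends of the path at B3LYP-D3(BJ)/ma-def2-SVP (with p functions on hydrogen) in a conductor-like polarizable continuum model of dimethyl sulfoxide. The two sides as separate molecules show a reaction energy of -3.3 kcal/mol in electronic energy between the separate, relaxed molecules of the two sides at ωB97M-V/def2-TZVP//B3LYP-D3(BJ)/ma-def2-SVP (with p functions on hydrogen) in a conductor-like polarizable continuum model of dimethyl sulfoxide. The blind forecast of 6.0 kcal/mol for the reaction energy in electronic energy between the separate, relaxed molecules of the two sides at ωB97M-V/def2-TZVP//B3LYP-D3(BJ)/ma-def2-SVP (with p functions on hydrogen) in a conductor-like polarizable continuum model of dimethyl sulfoxide lies 9.3 kcal/mol over the calculated value.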